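`C[Si:5](C)(C)[C@@H:6]1[CH:3]=[CH:8][C:2](C2CC2)=[CH:7]1`

Bonds to make and break: Si5-C3 has to form and Si5-C6 has to break. Drawn out, the step is `C[Si:5](C)(C)[C@@H:6]1[CH:3]=[CH:8][C:2](C2CC2)=[CH:7]1>>C[Si:5](C)(C)[C@H:3]1[CH:6]=[CH:7][C:2](C2CC2)=[CH:8]1`. The step drawn here, read from left to right, is a [1,5]-sigmatropic shift of a silyl group around a cyclopentadiene ring.

Labels first. The ring has five atoms, in the order C6, C3, C8, C2, C7, and it closes back from C7 to C6. In the reactant the trimethylsilyl group stands on C6, which also carries one hydrogen; C3, C8 and C7 carry one hydrogen each, and C2 carries the cyclopropyl group. So C3 is a direct ring neighbour of C6, and silicon moves by one ring position. In the product the trimethylsilyl group stands on C3, and C3 carries one hydrogen as well. The cyclopropyl group stays on C2, and the three methyl groups stay on Si5. Both C6 in the reactant and C3 in the product are drawn as stereocentres.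

The ring bonds have to shift too. C3-C8 drops to a single bond and C2-C7 drops to a single bond. C6-C7 rises to a double bond and C8-C2 rises to a double bond.

Open for the path: where the transition state lies, how high it stands, and how Si5-C6 and Si5-C3 change relative to each other.

Two conventions for these notes. By bond order is meant the Wiberg bond order in the IAO basis. What follows is electronic energy at B3LYP-D3(BJ)/def2-SVP in the gas phase wherever nothing else is named, with each barrier counted from the minimum at the reactant end of the path.

The two distances to watch are Si5-C3 and Si5-C6. At 25% of the stretch of the path in which the bonds change the electronic energy at B3LYP-D3(BJ)/def2-SVP in the gas phase is 10.2 kcal/mol above the minimum at the reactant end of the path, with Si5-C3 at 2.44 Å (bond order 0.14), Si5-C6 at 2.02 Å (0.63).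

Where does the transition state lie? The transition state comes at 49% of the stretch of the path in which the bonds change. Judged by how far the bond changes have come, the transition state is central.

How high does it stand? The climb comes out as a 15.2 kcal/mol barrier in electronic energy above the minimum at the reactant end of the path at B3LYP-D3(BJ)/def2-SVP in the gas phase. Beside it stands a 14.0 kcal/mol barrier in electronic energy above the minimum at the reactant end of the path at ωB97M-V/def2-TZVP//B3LYP-D3(BJ)/def2-SVP in the gas phase.

Do Si5-C6 and Si5-C3 change together or one after the other? Along the path Si5-C6 and Si5-C3 change together. And at the transition state, has either of the two got ahead? Si5-C6 and Si5-C3 are about equally far along at the transition state. The path has a single stage.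

Back to Si5-C3 and Si5-C6. At 74% of the stretch of the path in which the bonds change the electronic energy at B3LYP-D3(BJ)/def2-SVP in the gas phase is 10.0 kcal/mol above the minimum at the reactant end of the path, with Si5-C3 at 2.03 Å (bond order 0.63), Si5-C6 at 2.42 Å (0.15). The point at 74% of that stretch is not the path's end: its energy stands 10.5 kcal/mol above the minimum at the product end of the path. Over the step as drawn, the calculation finds a reaction energy in electronic energy between the minima at the two ends of the path at B3LYP-D3(BJ)/def2-SVP in the gas phase that comes to -0.5 kcal/mol.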